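`C[c:2]1o[c:3](=O)[nH:9][c:7]1O`

Let us start with the bonds. C3-C2 forms, and N9-C3 breaks. That is all the making and breaking there is, so we write the reactant `C[c:2]1o[c:3](=O)[nH:9][c:7]1O` on the left and the product `[H]/[N:9]=[C:7](\O)[C@@:2]1(C)O[C:3]1=O` on the right.

On the left we have a five-membered ring that holds one oxygen and the nitrogen N9. C2 carries the methyl group and the ring oxygen; C3 is the carbonyl carbon, placed between that oxygen and N9; C7 carries the hydroxyl group and joins N9 to C2. On the right, C3 has let go of N9 and is bonded to C2, so C2, the ring oxygen and C3 make a three-membered ring that keeps the carbonyl group. C7 now hangs outside that ring. C7-C2 drops to a single bond. N9-C7 rises to a double bond, and N9 keeps its hydrogen.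

At the saddle point the reacting atoms C2, C3, N9 and C7 form a ring of four atoms. The saddle point and the minima on both sides of it were optimised at B3LYP-D3(BJ)/def2-SVP; every other level is a single point on those geometries.

Two things are open. What does going to each of the other levels do to the barrier of this step? And how high is the barrier at each of them?

Before any energy goes on the board, we fix the convention: unless something else is named, an energy here is an electronic energy at B3LYP-D3(BJ)/def2-SVP in the gas phase, and a barrier is counted from the minimum at the reactant end of the path.

We take the shifts one level at a time, beginning with the level of the same basis set. In electronic energy in the gas phase, the change from B3LYP-D3(BJ)/def2-SVP to B3LYP/def2-SVP//B3LYP-D3(BJ)/def2-SVP moves the barrier, counted from the minimum at the reactant end of the path, by 0.3 kcal/mol, which counts as about the same. Next on the board is a level with another basis set. In electronic energy in the gas phase, the change from B3LYP-D3(BJ)/def2-SVP to M06-2X/def2-TZVP//B3LYP-D3(BJ)/def2-SVP moves the barrier, counted from the minimum at the reactant end of the path, by 0.3 kcal/mol, which counts as about the same. One level remains. In electronic energy in the gas phase, the change from B3LYP-D3(BJ)/def2-SVP to ωB97M-V/def2-TZVP//B3LYP-D3(BJ)/def2-SVP lowers the barrier, counted from the minimum at the reactant end of the path, by 2.0 kcal/mol.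

Now the heights themselves, in the same order of levels. For this carbon shift from N9 to C2, with the saddle point and the minima on both sides kept as optimised at B3LYP-D3(BJ)/def2-SVP, the barrier in electronic energy above the minimum at the reactant end of the path in the gas phase comes to 73.2 kcal/mol at B3LYP-D3(BJ)/def2-SVP, 72.8 kcal/mol at B3LYP/def2-SVP, 72.9 kcal/mol at M06-2X/def2-TZVP and 71.2 kcal/mol at ωB97M-V/def2-TZVP.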